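`C=C[N:1]=[N+:8]=[N-:3].CC(=O)OCC[C:2]#[CH:9]>>C=C[n:1]1[n:8][n:3][c:2](CCOC(C)=O)[cH:9]1`

`C=C[N:1]=[N+:8]=[N-:3].c1cc(C[C:2]#[CH:9])co1>>C=C[n:1]1[n:8][n:3][c:2](Cc2ccoc2)[cH:9]1`

Taken from left to right as drawn, each of the two reactions is a 1,3-dipolar cycloaddition of an azide to an alkyne.

A single group separates the two reactions: where the acetoxymethyl member has an acetoxymethyl group, the 3-furyl member has a 3-furyl group. The left-hand side of each holds two molecules. One is vinyl azide, the same in both, with its nitrogen chain running N1, N8, N3 and the vinyl group on N1. The other is a terminal alkyne, with a hydrogen on C9 and a carbon chain on C2. The right-hand side of each holds one molecule, a triazole, whose five-membered ring consists of N1, N8, N3, C2 and C9. The vinyl group stands on ring atom N1, and the carbon chain on ring atom C2. The right-hand side has two bonds that the left-hand side lacks: N1-C9 forms and N3-C2 forms, and these two close the ring. No bond between two atoms is broken as drawn: the triple bond between C9 and C2 is gone, and the two atoms stay joined by a ring bond. The changed group is on none of the atoms whose bonds change. On both sides it stands on a methylene carbon, and that methylene carbon is bonded to C2.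

Right-hand side less left-hand side, taken between the separate, relaxed molecules of the two sides: that is either member's reaction energy; two reaction energies within 1.0 kcal/mol of each other are too close to call; otherwise the more negative one is named as the lower; reactants and products keep the structures optimised at B3LYP-D3(BJ)/def2-SVP, where their harmonic frequencies are computed as well; only the kind of energy changes; level and medium stay B3LYP-D3(BJ)/def2-SVP and the gas phase; free energy is meant at 298.15 K, with each molecule as an ideal gas at 1 atm; a product that is one molecule has less free motion than the two reactants had, and only the free energy counts that loss of entropy.

In electronic energy the reaction energy of the acetoxymethyl member is -73.3 kcal/mol and that of the 3-furyl member -73.8 kcal/mol; the two differ by 0.5 kcal/mol: too close to call.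

Taken in free energy, the reaction energy is -54.5 kcal/mol in the acetoxymethyl member's case and -56.0 kcal/mol in the 3-furyl member's; the difference comes to 1.5 kcal/mol, and the lower value belongs to the 3-furyl member.

Subtracting the acetoxymethyl member's reaction energy from the 3-furyl member's gives the energy of a formal exchange: the 3-furyl member's reaction forwards, the acetoxymethyl member's backwards.

The acetoxymethyl member's reaction energy shifts by +18.8 kcal/mol between electronic energy and free energy; the 3-furyl member's shifts by +17.8 kcal/mol: the difference goes from -0.5 kcal/mol to -1.5 kcal/mol, a change of 1.0 kcal/mol.

For 420 counted pairs from 327 reactions of the class, by size, reaction energies shift by 18.2 kcal/mol in the median and differences change by 0.4 kcal/mol; eight in ten differences change by no more than 0.8 kcal/mol; for the 264 pairs that can be ranked in electronic energy, the ranking in free energy is the same in 225, reversed in none and too close to call in 39; the pairs counted for the class include this pair.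

If a further pair from the class is to be judged, carry the difference in electronic energy over unchanged; eight times out of ten the difference in free energy lies within 0.8 kcal/mol of that; in 225 of the 264 ranked pairs the lower member stays the same; a difference changes by 0.4 kcal/mol in the median, a reaction energy on its own shifts by 18.2 kcal/mol: at least twice as much; the accuracy of the harmonic treatment is not what these counts test.

In this pair the difference changes by 1.0 kcal/mol, outside the rule's 0.8 kcal/mol; no ranking can be given in electronic energy; in free energy the 3-furyl member is the lower.

How often such an estimate holds was counted on some computed cases of the class; for further cases it may hold less often.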